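Start at the reactant end of the path, where no bond has started to change yet, and look at what you are given: `[cH:5]1[cH:7][n:11][n:3][cH:2][n:6]1.COC[CH:10]=[CH2:4]>>COC[C@H:10]1[C@@H:7]2[CH:5]=[N:6][C@@H:2]([N:3]=[N:11]2)[CH2:4]1`. As drawn, from left to right, this step is a Diels-Alder reaction of an azine with an alkene. What is the azine here? It is `[cH:5]1[cH:7][n:11][n:3][cH:2][n:6]1`, a six-membered ring of three carbons and three nitrogens, and each of those carbons carries one hydrogen and no other group. Walk round it from C5 and you meet C7, N11, N3, C2 and N6, and then you are back at C5. N11 and N3 are neighbours, and N6 stands alone between C2 and C5. And the alkene? It is `COC[CH:10]=[CH2:4]`, allyl methyl ether: C4 is a methylene end, and C10 carries one hydrogen and the methoxymethyl group.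

Which atoms meet? Read the product, `COC[C@H:10]1[C@@H:7]2[CH:5]=[N:6][C@@H:2]([N:3]=[N:11]2)[CH2:4]1`. Two bonds form: C7-C10 forms on one side, and C2-C4 forms on the other. C7 and C2 lie opposite each other in the azine ring, three bonds apart whichever way round you go. C7 has C5 and N11 as its neighbours, and C2 sits between the two nitrogens N3 and N6. The carbon with the methoxymethyl group, C10, goes to C7, and the methylene end, C4, goes to C2.

What happens to the other bonds? C10-C4 drops to a single bond. In the ring, C7-N11 drops to a single bond, N3-C2 drops to a single bond, C5-C7 drops to a single bond, and C2-N6 drops to a single bond. N11-N3 rises to a double bond, and C5-N6 rises to a double bond.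

What do you have at the product end, then? C7 and C2 are bridgeheads, each still with its hydrogen, joined by three bridges of two atoms each: C5 and N6 with their double bond, N11 and N3 with theirs, and the saturated pair C10 and C4. The methoxymethyl group stays on C10, right next to the bridgehead C7, and C4 is a ring methylene next to the bridgehead C2.

So how far along its path does the saddle point of this step lie, and where does that stand among its like? At B3LYP-D3(BJ)/def2-SVP in the gas phase: electronic energies, counted from the complex of the two partners; a bond's progress is the share made of its change in Wiberg bond order between the path's two ends. This step's barrier is 20.8 kcal/mol and its reaction energy -10.9 kcal/mol. The saddle point has C7-C10 at 2.19 Å (bond order 0.36) and C2-C4 at 2.09 Å (bond order 0.42). 42%: so far, on the mean, the two forming bonds have come at the saddle point; over 210 steps of the class, computed alike, the median is 42%, and the middle eight tenths run from 39% to 44%: this step lies inside that span. Up to a reaction energy of -7.0 kcal/mol, their median, these steps make up the more downhill half, with saddle points at a median of 41%; the other half at 43%: in this class the bonds have come less far at the saddle points of the more downhill steps; this step is of the more downhill half. Three classes, computed alike and ordered by their median reaction energies, each with that median and, behind it, the median of how far the bonds have come at its saddle points: 65 steps of the kind a loss of carbon dioxide from a dioxazolone to an isocyanate (the Lossen type): -46.0 kcal/mol, 45%; 657 steps of the kind a 1,3-dipolar cycloaddition of a diazo compound to an alkene: -23.3 kcal/mol, 34%; this step's own class, 210 steps: -7.0 kcal/mol, 42%. On a next step of this step's class allow for 3 points to either side of the class's median: eight of ten or more of its steps lie within that; less far the more downhill that next step is. At the more reliable ωB97M-V/def2-TZVP the median reaction energy for this step's class would be about -13 kcal/mol in place of -7.0 kcal/mol. At ωB97M-V/def2-TZVP the median reaction energy for the 1,3-dipolar cycloaddition of a diazo compound to an alkene would be about -31 kcal/mol in place of -23.3 kcal/mol.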